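In `CC1(Oc2ccc(C(c3ccc(OC)c[c:6]3[NH:3][C:2](=[O:1])[CH2:4]N)=O)cc2C=C1)C` a benzene ring is fused to an oxygen-containing ring that holds a ring alkene and a carbon bearing a pair of methyl groups. A ketone carbonyl joins this fused unit to a second benzene ring. That second ring carries a methoxy group opposite the ketone, and the ring carbon C6, next to the ketone-bearing carbon, carries the amide nitrogen N3. The moving part is C2-N3, which links the carbonyl carbon C2 to N3. On one side of this axis, C2 holds O1 and the methylene carbon C4 with its amino group; on the other, N3 holds H3 and C6. No bond forms or breaks: this is a rotation about the bond from carbon to nitrogen of an N-aryl amide. Turning the axis carries C6 and H3 around the amide carbonyl. Structures and energies are those of the neural network potential OrbMol v2. Which group faces O1 at each end of the turn, and where do C6 and H3 stand at the top? Does N3 stay planar there, and how does the C2-N3 bond respond? Does the motion stay confined to this axis? What does the climb cost, and how do the two minima compare? In the first minimum C6 stands on the side of O1, and in the second minimum H3 does. At the saddle point C6 and H3 straddle the carbonyl plane and lean toward O1. In the first minimum the torsion O1-C2-N3-H3 is about 180°, at the transition state 72°, in the second minimum about 15°. The dihedral angle O1-C2-N3-C6 goes from about 0° in the first minimum to -73° at the saddle point and to about -170° in the second minimum. C2-N3 goes from 1.37 Å through 1.43 Å at the saddle to 1.38 Å. C2-O1 passes from 1.22 Å through 1.20 Å at the saddle to 1.22 Å. In the first minimum the sum of the three bond angles at N3 is 360°, at the saddle point about 350°, in the second minimum 360°. At the transition state C2-C4 measures 1.51 Å; it is 1.53 Å in the first minimum and 1.52 Å in the second minimum. A turn about C2-C4 comes with the motion. OrbMol v2 stands in for ωB97M-V/def2-TZVPD. The energies belong to these same three geometries. The zero is the starting minimum, with gas-phase electronic energy. The turn requires a climb of 16.0 kcal/mol to the saddle point. The barrier rests on one initial conformer. The end lies 7.9 kcal/mol above the start. From that end the system faces a barrier of 8.1 kcal/mol for the way back. Just one of the two paths over the top was calculated.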